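Every bond survives this step, and both ends share one drawing. Here it is: `c1(F)c[c:8]([c:9](-[n:4]2[c:6](cc(C(NC(CO)(C)C)=O)[n:2]2)C(C)([CH3:1])C)[cH:7]c1)[F:5]`. I see a five-membered ring with two adjacent nitrogens, N2 and N4. An amide sits on the ring carbon beside N2, and the amide nitrogen carries a branched carbon with a hydroxymethyl arm. N4 holds a benzene ring through C9, and one fluorine sits across that ring from C9. The moving part is the bond N4-C9, which joins the two rings. What happens here is a biaryl-type turn through the plane. I take all my numbers from one place. The source of both geometries and energies is a neural network potential named OrbMol v2. Now I inspect the surroundings of the moving bond. Of the four atoms beside the axis, C8 bears a fluorine, C7 bears a hydrogen, C6 bears a branched alkyl carbon and N2 is bare. That alkyl carbon is the hub of a tert-butyl group, and H1 sits on one of its methyls. Which atom meets which as the rings turn? How tight do those meetings get? Does the bond N4-C9 stretch on the way? What does the climb cost, and does either end win? I follow the turn first. In the starting form the twist about N4-C9 is about 90°, at the top of the barrier 0°, in the final form about 90°. The torsion C6-N4-C9-C8 is 180° at the top of the barrier. At the top of the barrier C6 faces C7 and N2 faces C8. Where C6 passes C7, H1···H7 closes to 1.88 Å at the top of the barrier. At the top of the barrier, where N2 meets C8, N2···F5 is down to 2.51 Å. Then I check the hinge itself. N4-C9 goes from 1.42 Å through 1.43 Å at the top of the barrier to 1.42 Å. In the starting form the angle N2-N4-C9 is 117°, at the top of the barrier 115°, in the final form 117°. I note what stands behind these numbers. The potential was built to copy ωB97M-V/def2-TZVPD. Now I turn to the energies. Barriers start from the starting form, as gas-phase electronic energy. I read a 15.1 kcal/mol barrier for the climb. A single initial conformer stands behind the barrier. I compare the two ends. End minus start is 0.0 kcal/mol, too little to call one the lower. I mark one limit on all of this. Only this passage was computed, not the one that brings C6 past C8.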